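A: Bonds to make and break in `CC(C)[C-:6]([C:4](C)=[CH2:9])[N+:1](C)=[CH2:2]>>CC(C)[C:6]1=[C:4](C)[CH2:9][CH2:2][N:1]1C`: C2-C9 forms, the one new bond of the step.

B: And the rest of the drawing?

A: N1-C2 drops to a single bond, C4-C9 drops to a single bond, and C6-C4 rises to a double bond. C2 and C9 are the two methylene ends of the chain. The isopropyl group stays on C6, the methyl group stays on C4. The product carries a five-membered ring with the nitrogen inside it.

A: As drawn, from left to right, this step is a 1,5-electrocyclisation of a C-vinyl azomethine ylide.

B: What is open, then? How high is the barrier to that closure, does its height depend on the kind of energy quoted, and from where is it counted?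

A: Start with the bare number. Unless the sentence names something else, read every energy as electronic energy at ωB97M-V/def2-TZVP on geometries from B3LYP-D3(BJ)/def2-SVP in the gas phase and every barrier as measured from the reactant at its lowest located minimum. The saddle point of the closure comes out at a 6.4 kcal/mol barrier at ωB97M-V/def2-TZVP//B3LYP-D3(BJ)/def2-SVP in the gas phase, in electronic energy, above the reactant at its lowest located minimum.

B: Now walk through the kinds of energy. Zero-point energy?

A: The calculation gives a 6.4 kcal/mol barrier at ωB97M-V/def2-TZVP//B3LYP-D3(BJ)/def2-SVP in the gas phase, in electronic energy with zero-point energy, above the reactant at its lowest located minimum. Going from electronic energy to electronic energy with zero-point energy at B3LYP-D3(BJ)/def2-SVP in the gas phase moves the barrier, counted from the reactant at its lowest located minimum, by 0.0 kcal/mol: the two values count as about the same.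

B: Enthalpy?

A: Enthalpy places the saddle point at a 6.0 kcal/mol barrier at ωB97M-V/def2-TZVP//B3LYP-D3(BJ)/def2-SVP in the gas phase, in enthalpy, above the reactant at its lowest located minimum.

B: And what do you call the free energy of activation?

A: It is the gap between the transition state and the reactant that a rate expression takes into its exponent. The harmonic treatment yields a 6.9 kcal/mol barrier at ωB97M-V/def2-TZVP//B3LYP-D3(BJ)/def2-SVP in the gas phase, in free energy (harmonic, 1 atm), above the reactant at its lowest located minimum. With the other standard state, the closure has a 6.9 kcal/mol barrier at ωB97M-V/def2-TZVP//B3LYP-D3(BJ)/def2-SVP in the gas phase, in free energy (harmonic, 1 M), above the reactant at its lowest located minimum.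

B: What about the low modes?

A: Treating them after Grimme puts the saddle point at a 6.7 kcal/mol barrier at ωB97M-V/def2-TZVP//B3LYP-D3(BJ)/def2-SVP in the gas phase, in free energy (low modes after Grimme, 1 atm), above the reactant at its lowest located minimum. The other standard state brings a 6.7 kcal/mol barrier at ωB97M-V/def2-TZVP//B3LYP-D3(BJ)/def2-SVP in the gas phase, in free energy (low modes after Grimme, 1 M), above the reactant at its lowest located minimum.

B: That leaves the zero. This is one molecule, with no partners to separate. Every number so far runs from the reactant at its lowest located minimum. Is there a second starting point?

A: Yes, the path starts from a minimum of its own. From there the count stands at a 2.3 kcal/mol barrier at ωB97M-V/def2-TZVP//B3LYP-D3(BJ)/def2-SVP in the gas phase, in electronic energy, above the minimum at the reactant end of the path.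

B: And where does the step lead?

A: The closure shows a -51.5 kcal/mol reaction energy at B3LYP-D3(BJ)/def2-SVP in the gas phase, in electronic energy, between the minima at the two ends of the path. It shows a -57.4 kcal/mol reaction energy at ωB97M-V/def2-TZVP//B3LYP-D3(BJ)/def2-SVP in the gas phase, in electronic energy, between the minima at the two ends of the path.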